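`c1c(ccc(n1)N)/C=[CH:6]/[C:3]([N:2]([CH3:4])[CH2:7][c:1]1cc2ccccc2n1C)=[O:5]` The walk starts at the amino group, which sits on the pyridine ring at the carbon beside the ring nitrogen. Across the ring from that carbon, an alkene chain leaves the pyridine and runs through C6 to the carbonyl carbon C3, which bears O5. C3 is bonded to N2, and C3-N2 is the moving part. N2 also holds the methyl carbon C4 and the methylene carbon C7, and C7 ties the nitrogen to C1 of an indole whose ring nitrogen carries its own methyl group. No bond forms or breaks: this is a turn around the bond from carbon to nitrogen in a tertiary amide. On the carbon end of this bond lie O5 and C6; on the nitrogen end lie C4 and C7. The source of geometries and energies is a neural network potential, OrbMol v2. The drawing leaves several matters open. Which of C4 and C7 begins beside O5, and where does each end up? How far does C3-N2 stretch on the way over? Does N2 keep its neighbours in one plane? Does the indole arm stay put or swing along? The potential mimics ωB97M-V/def2-TZVPD. The shape at the three points comes first. C7 and C4 trade places: C7 is on the side of O5 at the outset, C4 at the finish. At the outset the dihedral angle O5-C3-N2-C4 is about 180°, at the top 66°, at the finish about 5°. The torsion angle O5-C3-N2-C7 reads -56° at the top, against about 10° at the outset and about -170° at the finish. At the top C7 and C4 straddle the carbonyl plane and lean toward O5. At the top C3-N2 measures 1.45 Å; it is 1.37 Å at the outset and 1.37 Å at the finish. The angle sum at N2 is 360° at the outset, about 330° at the top and 360° at the finish. At the outset C3-O5 is 1.23 Å, at the top 1.21 Å, at the finish 1.22 Å. C3-C6 moves from 1.49 Å through 1.47 Å at the top to 1.48 Å. The indole arm comes next. A turn about N2-C7 comes with the motion. At the outset the torsion angle C4-N2-C7-C1 is about 65°, at the top 179°, at the finish about -140°. A turn about C7-C1 comes with the motion. What does the passage cost? Barriers start from the first minimum, in gas-phase electronic energy. Reaching the top takes a barrier of 15.6 kcal/mol. The barrier belongs to a single starting conformer. The second minimum sits 1.9 kcal/mol above the first. The same saddle then presents a return barrier of 13.7 kcal/mol. Just one of the two paths over the top was followed.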